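`Clc1ccccc1-c1ccc[n:1][c:8]1[N:7]=[N+:9]=[N-:5]>>Clc1ccccc1-c1ccc[n:1]2[n:5][n:9][n:7][c:8]12`

`C[Si](C)(C)Cc1ccc[n:1][c:8]1[N:7]=[N+:9]=[N-:5]>>C[Si](C)(C)Cc1ccc[n:1]2[c:8]1[n:7][n:9][n:5]2`

Taken from left to right as drawn, each of the two reactions is an azide-tetrazole ring closure.

One new bond separates the two sides of each drawing: N1-N5 forms, in the 2-chlorophenyl member and in the (trimethylsilyl)methyl member alike. The left-hand side of each reaction is a pyridine ring with an open azide chain on C8, the ring carbon bonded to the ring nitrogen N1. The chain runs from C8 through N7 and N9 to its end atom N5, and it is drawn with a positive charge on N9 and a negative charge on N5. On the right-hand side those formal charges are gone, and the end of the chain is tied back to the ring nitrogen. That closes a five-membered ring of N1, N5, N9, N7 and C8, fused to the six-membered ring along the bond between N1 and C8. C8-N7, a single bond on the left, rises to a double bond on the right, and N7-N9 drops from a double bond to a single bond. No bond breaks in either drawing.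

The one group that is changed stands on the ring carbon bonded to C8: a 2-chlorophenyl group in the 2-chlorophenyl member, a (trimethylsilyl)methyl group in the (trimethylsilyl)methyl member. It holds that position on both sides of each reaction. Its ring carbon is next to C8, with C8 between that carbon and N1.

Structures are not part of the comparison: reactants and products are those optimised at B3LYP-D3(BJ)/def2-SVP for both levels; reaction energies are ranked with their signs, the more negative being the lower, and not ranked at 1.0 kcal/mol or less apart; what is compared throughout is the electronic reaction energy in the gas phase; either member's reaction energy is a difference between the reactant and the product, each at its lowest located minimum: right-hand side less left-hand side.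

At B3LYP-D3(BJ)/def2-SVP the 2-chlorophenyl member shows a reaction energy of 0.1 kcal/mol, the (trimethylsilyl)methyl member one of -0.9 kcal/mol: a difference of 1.0 kcal/mol, too close to call.

At B3LYP-D3(BJ)/def2-TZVP, 0.7 kcal/mol is computed as the reaction energy of the 2-chlorophenyl member, -0.8 kcal/mol as that of the (trimethylsilyl)methyl member; the difference comes to 1.5 kcal/mol, and the lower value belongs to the (trimethylsilyl)methyl member.

The difference, the (trimethylsilyl)methyl member's reaction energy less the 2-chlorophenyl member's, is what a formal exchange would cost or give: the (trimethylsilyl)methyl member's reaction forwards together with the 2-chlorophenyl member's backwards.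

From B3LYP-D3(BJ)/def2-SVP to B3LYP-D3(BJ)/def2-TZVP, +0.6 kcal/mol is the shift of the 2-chlorophenyl member's reaction energy and +0.1 kcal/mol that of the (trimethylsilyl)methyl member's; with its sign, the difference is -1.0 kcal/mol before and -1.5 kcal/mol after the change, 0.5 kcal/mol apart.

In this class, where 447 pairs of 391 reactions are counted, 0.1 kcal/mol is the median size of a difference's change, 0.1 kcal/mol that of a reaction energy's shift; in eight pairs out of ten the change is 0.3 kcal/mol or less; a lower member is named at B3LYP-D3(BJ)/def2-SVP in 162 pairs; at B3LYP-D3(BJ)/def2-TZVP that member stays lower in 153, gives way in none, and the call is too close in 9; the pairs counted for the class include this pair.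

For a pair of the class that was not counted, the difference at B3LYP-D3(BJ)/def2-SVP serves as the estimate at B3LYP-D3(BJ)/def2-TZVP, to within 0.3 kcal/mol eight times out of ten; in 153 of the 162 ranked pairs the lower member stays the same; for a single reaction energy the median shift, 0.1 kcal/mol, is not above the 0.1 kcal/mol by which a difference changes; whether either level is right in itself, these counts do not say.

This pair's own difference changes by 0.5 kcal/mol between the two settings, outside the rule's 0.3 kcal/mol; the call is too close at B3LYP-D3(BJ)/def2-SVP; at B3LYP-D3(BJ)/def2-TZVP the lower reaction energy belongs to the (trimethylsilyl)methyl member.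

How often such an estimate holds was counted on some computed cases of the class; for further cases it may hold less often.

With the geometries unchanged, a better level, ωB97M-V/def2-TZVP, gives reaction energies of -4.7 kcal/mol for the 2-chlorophenyl member and -6.6 kcal/mol for the (trimethylsilyl)methyl member. In electronic energy the step for the 2-chlorophenyl member is therefore downhill, not uphill.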